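Both paths start from the same two molecules, `COC(=O)[N-:8]/[N+:6](C)=[N:9]/C` and `CO[C:1]#[C:7]C`, and both end in a five-membered ring of three nitrogens and two carbons. The nitrogen partner is an open chain of three atoms. N8 at one end carries the methoxycarbonyl group and a formal negative charge, N6 in the centre carries a methyl group and a formal positive charge, and N9 at the other end carries a methyl group and is joined to N6 by a double bond. The alkyne partner has a triple bond between C1 and C7, with a methoxy group on C1 and a methyl group on C7. The two ends of the nitrogen chain add across the two alkyne carbons. In either path N9-N6 drops to a single bond, C1-C7 goes from a triple to a double bond, and the formal charges of the chain disappear from the drawn ring.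

The fork lies in which nitrogen meets which carbon. On path 1 the two new bonds are N9-C7 and N8-C1: `COC(=O)[N-:8]/[N+:6](C)=[N:9]/C.CO[C:1]#[C:7]C>>COC(=O)[N:8]1[N:6](C)[N:9](C)[C:7](C)=[C:1]1OC`. This places the methoxy-bearing carbon next to N8 in `COC(=O)[N:8]1[C:1](OC)=[C:7](C)[N:9](C)[N:6]1C`. On path 2 the two new bonds are N9-C1 and N8-C7: `COC(=O)[N-:8]/[N+:6](C)=[N:9]/C.CO[C:1]#[C:7]C>>COC(=O)[N:8]1[N:6](C)[N:9](C)[C:1](OC)=[C:7]1C`. This places the methoxy-bearing carbon next to N9 in `COC(=O)N1C(C)=C(OC)N(C)N1C`. The two rings hold the same atoms, with the methoxy and methyl groups exchanged between the two ring carbons. Three questions are open. How far have the new bonds come at each transition state? How high is each barrier? In what do the two transition states differ?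

At the transition state of each path the reacting atoms form a ring of five atoms. Bond orders are Wiberg bond orders in the IAO basis and charges are IAO charges, at B3LYP-D3(BJ)/def2-SVP. Take the distances of the two new bonds, path 1 to begin with. N8-C1 at the transition state of path 1, 2.31 Å, is longer than N9-C7, 2.17 Å. The same question goes to the other path. N9-C1 at the transition state of path 2, 2.11 Å, is shorter than N8-C7, 2.27 Å, and in terms of progress N9-C1 and N8-C7 are about equally far along at the transition state of path 2. How far has each reaction travelled at this point? The transition state is early in both paths.

Now the heights of the two saddle points, counted from one common start. Energies are given in electronic energy at ωB97M-V/def2-TZVP//B3LYP-D3(BJ)/def2-SVP in the gas phase, unless something else is named, and a barrier is counted from the separated molecules. For the two rival paths, the barrier in electronic energy above the separated molecules at ωB97M-V/def2-TZVP//B3LYP-D3(BJ)/def2-SVP in the gas phase on path 2, 12.7 kcal/mol, and that on path 1, 12.9 kcal/mol, are about the same. Set side by side, the barrier in electronic energy above the separated molecules at ωB97M-V/def2-TZVP//B3LYP-D3(BJ)/def2-SVP in the gas phase of path 1 and that of path 2 lie 0.2 kcal/mol apart, which counts as about the same. Path 2 and path 1 lie too close to name a winner. Beyond the saddle points, the ring with the methoxy group next to N8 comes to a reaction energy of -69.7 kcal/mol in electronic energy between the separate, relaxed molecules of the two sides at ωB97M-V/def2-TZVP//B3LYP-D3(BJ)/def2-SVP in the gas phase on path 1. The ring with the methoxy group next to N9 comes to a reaction energy of -70.7 kcal/mol in electronic energy between the separate, relaxed molecules of the two sides at ωB97M-V/def2-TZVP//B3LYP-D3(BJ)/def2-SVP in the gas phase on path 2.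

What then differs between the two transition states? The charges on the four atoms that make the new bonds can be set side by side, the nitrogen ends to begin with. The charge on N9 at the transition state of path 2, -0.22 e, is more negative than that at the transition state of path 1, -0.19 e. At the other end of the chain, the charge on N8 at the transition state of path 2, -0.28 e, is more positive than that at the transition state of path 1, -0.32 e. The alkyne carbons come next. The saddle point of path 2 has C1 with a charge of 0.11 e at the transition state of path 2 and C7 with a charge of -0.07 e. The saddle point of path 1 has C1 with a charge of 0.14 e at the transition state of path 1 and C7 with a charge of -0.12 e. For a second look at the same two saddle points, the barrier in electronic energy above the separated molecules at B3LYP-D3(BJ)/def2-SVP in the gas phase on path 2, 6.4 kcal/mol, and that on path 1, 5.7 kcal/mol, are about the same.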